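The reactant end of the path holds two molecules, each with its bonds as drawn: `C[C:2](C#N)=[N+:4]=[N-:9].C[C:7](C)=[N:3]C(F)(F)F>>C[C@@:2]1(C#N)[N:4]=[N:9][N:3](C(F)(F)F)[C:7]1(C)C`. The step drawn here, read from left to right, is a 1,3-dipolar cycloaddition of a diazo compound to an imine. In the diazo compound, C2 carries a methyl group and a cyano group and is double-bonded to N4. N4 is in turn double-bonded to the terminal N9, with a formal positive charge on N4 and a formal negative charge on N9. In the imine, C7 carries two methyl groups and is double-bonded to N3, and N3 carries the trifluoromethyl group.

Comparing the two sides of the arrow, two bonds form: C2-C7 and N9-N3. C2-N4 drops to a single bond, and so does C7-N3. N4-N9 is drawn as a double bond on both sides, and the formal charges on N4 and N9 are gone from the drawn product. C2 is joined to C7 and N9 to N3, so a five-membered ring closes through C2, N4, N9, N3 and C7. The cyano group, the methyl groups and the trifluoromethyl group stand outside that ring as substituents. C2 now has four different neighbours: the methyl group, the cyano group, N4 and C7. It is drawn as a stereocentre.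

Turning to the calculation, the level is B3LYP-D3(BJ)/def2-SVP in the gas phase and the energies are given in electronic energy, unless something else is named; a barrier is counted from the complex of the two partners. The bond orders are of Wiberg's kind, in the IAO basis.

How long are the contacts C2-C7 and N9-N3 on the way to the transition state? At 26% of the stretch of the path in which the bonds change the electronic energy at B3LYP-D3(BJ)/def2-SVP in the gas phase is 26.4 kcal/mol above the complex of the two partners, with C2-C7 at 2.29 Å (bond order 0.24), N9-N3 at 2.26 Å (0.16).

Where does the transition state lie? The transition state comes at 41% of the stretch of the path in which the bonds change. Judged by how far the bond changes have come at the transition state, 41% on average (under 40% early, over 60% late), the transition state is central; the per cent of the stretch says where it lies on the way, which is another measure.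

How high does it stand? The calculation gives a barrier in electronic energy above the complex of the two partners at B3LYP-D3(BJ)/def2-SVP in the gas phase that comes to 29.9 kcal/mol. Beside it stands a barrier in electronic energy above the complex of the two partners at ωB97M-V/def2-TZVP//B3LYP-D3(BJ)/def2-SVP in the gas phase that comes to 29.5 kcal/mol. The path has a single stage.

How do C2-C7 and N9-N3 stand beyond the transition state? At 76% of the stretch of the path in which the bonds change the electronic energy at B3LYP-D3(BJ)/def2-SVP in the gas phase is 14.5 kcal/mol above the complex of the two partners, with C2-C7 at 1.63 Å (bond order 0.89), N9-N3 at 1.71 Å (0.78). The point at 76% of that stretch is not the path's end: its energy stands 16.6 kcal/mol above the minimum at the product end of the path. The step comes with a -2.1 kcal/mol reaction energy in electronic energy between the minima at the two ends of the path at B3LYP-D3(BJ)/def2-SVP in the gas phase.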